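`[Au+:2]<-1(<-[P:1](C(C)C)(C(C)C)C(C)C)<-[C:3](C)#[C:5]1c1cc(ccc1[NH2:4])-c1[nH]nc(-c2c(ccc(C)c2)O)c1`

A: On both sides of the step, P1 stays bonded to Au2, the methyl group stays on C3, and the benzene ring keeps its pyrazole, which in turn carries a phenol with a methyl group of its own.

B: Let us see it: `[Au+:2]<-1(<-[P:1](C(C)C)(C(C)C)C(C)C)<-[C:3](C)#[C:5]1c1cc(ccc1[NH2:4])-c1[nH]nc(-c2c(ccc(C)c2)O)c1>>[Au:2](<-[P:1](C(C)C)(C(C)C)C(C)C)[C:5]1c2cc(-c3[nH]nc(c3)-c3c(ccc(c3)C)O)ccc2[NH2+:4][C:3]=1C`

A: Both energies and geometries were obtained with OrbMol v2, which is a neural network potential.

B: The ligands on Au2 at the start include triisopropylphosphine. What else sits on the metal at the outset?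

A: The alkyne, held side-on through C3 and C5. C5 sits on the benzene ring, and the amino nitrogen N4 sits on the neighbouring ring carbon. The pyrazole stands para to N4. On the phenol, the hydroxyl group sits next to the carbon that carries the pyrazole, and the methyl group stands para to the hydroxyl group. At the finish the frame is an indole, with gold on C5 and the methyl group on C3.

B: In the drawing C3-N4 forms, and Au2-C3 breaks.

A: The step is the closure of a five-membered ring by a neighbouring heteroatom on a gold-bound alkyne.

B: The drawing gives connections alone, and distances and angles stay open. How far apart are N4 and C3 at the top, and how far has gold gone from C3?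

A: C3-N4 is 2.33 Å at the top and 1.52 Å at the finish. Au2-C3 goes from 2.32 Å at the outset to 2.87 Å at the top and to 3.09 Å at the finish.

B: Where does gold go meanwhile?

A: Au2-C5 runs from 2.32 Å at the outset to 2.11 Å at the top and to 2.07 Å at the finish. The angle Au2-C5-C3 is 75° at the outset, 115° at the top and 129° at the finish.

B: And what happens to the alkyne carbons, to the hold on P1, and to the line through gold?

A: C5-C3 is 1.22 Å at the outset, 1.26 Å at the top and 1.33 Å at the finish. Au2-P1 is 2.31 Å at the outset, 2.31 Å at the top and 2.32 Å at the finish. The angle P1-Au2-C5 is 168° at the top and 177° at the finish.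

B: What does the step cost?

A: OrbMol v2 aims to copy ωB97M-V/def2-TZVPD; a small network trained at this level on like steps corrected its electronic energies. Zero-point energy is left out of the electronic energies. The scale is gas-phase electronic energy, from the starting form. This step carries an activation barrier of 16.5 kcal/mol. The barrier is that of one starting conformer.

B: And where does it end up?

A: The step ends 2.7 kcal/mol below its start, and the finish faces a barrier that comes to 19.2 kcal/mol for the way back.

B: What is the charge on the whole?

A: The complex carries one positive charge overall, and the counterion was left out.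

B: And how much of the cycle do we have?

A: The remaining steps of the cycle were left out.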